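Trust only what is drawn, to begin with. In `C[N+:8](=[CH2:2])[N-:1]C(=O)C(F)(F)F`, C2 is a methylene end, doubly bonded to N8. N8 carries a methyl group and the formal positive charge. N8 is also bonded to N1, which carries the formal negative charge and a carbonyl group ending in a trifluoromethyl group. So C2, N8 and N1 form a chain of three atoms, with C2 and N1 as its ends. The partner is `CO[C:7]#[CH:5]`, where C7 carries a methoxy group, C5 carries a single hydrogen, and a triple bond joins the two carbons. The drawing puts the two side by side: `C[N+:8](=[CH2:2])[N-:1]C(=O)C(F)(F)F.CO[C:7]#[CH:5]>>CO[C:7]1=[CH:5][CH2:2][N:8](C)[N:1]1C(=O)C(F)(F)F`.

As drawn, from left to right, this step is a 1,3-dipolar cycloaddition of an azomethine imine to an alkyne.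

Read the two sides against each other. C2-C5 and N1-C7 are the two bonds that form, and neither exists on the left. C2-N8 drops to a single bond. C5-C7 is drawn triple on the left and double on the right. C7 keeps its methoxy group, N8 keeps its methyl group, and N1 keeps its carbonyl group. The drawn product is a five-membered ring with no formal charges left.

The drawing says which bonds change, and it stops there. A sceptic fixes the terms before believing any number. Unless something else is named, an energy here is an electronic energy at B3LYP-D3(BJ)/def2-SVP in the gas phase and a barrier is counted from the complex of the two partners. For the bonds, charges are IAO charges and bond orders are Wiberg bond orders in the IAO basis.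

Take C2 and C5, then N1 and C7: how far apart are they at an opening point of the stretch? 2% of the way along the stretch of the path in which the bonds change, the electronic energy at B3LYP-D3(BJ)/def2-SVP in the gas phase lies 5.3 kcal/mol above the complex of the two partners; C2-C5 measures 2.55 Å (bond order 0.09), N1-C7 measures 3.05 Å (0.02).

Where on this stretch does the transition state lie? 24% of the stretch of the path in which the bonds change lies before the transition state.

And how high is that point? The calculation gives a 9.8 kcal/mol barrier in electronic energy above the complex of the two partners at B3LYP-D3(BJ)/def2-SVP in the gas phase. Beside it stands a 14.0 kcal/mol barrier in electronic energy above the complex of the two partners at ωB97M-V/def2-TZVP//B3LYP-D3(BJ)/def2-SVP in the gas phase.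

How much bond change has been made by then? The two forming bonds have made 25% of their change in bond order at the transition state, on average: by that measure (under 40% early, over 60% late) it is early; where it lies on the way, in per cent of the stretch, is another measure.

Which of the two new bonds has come further there, C2-C5 or N1-C7? At the transition state, N1-C7 is less advanced than C2-C5.

Do the two bonds change together, or one after the other? Along the path C2-C5 changes before N1-C7.

Where exactly does each of them pass the midpoint of its change? C2-C5 is half changed at 28% of the stretch of the path in which the bonds change, and N1-C7 is half changed at 70% of that stretch. The path has a single stage.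

Back to the same two pairs of atoms: what do C2-C5 and N1-C7 look like once the energy has come back to the level of the complex? 49% of the way along the stretch of the path in which the bonds change, the electronic energy at B3LYP-D3(BJ)/def2-SVP in the gas phase lies 0.5 kcal/mol below the complex of the two partners; C2-C5 measures 1.59 Å (bond order 0.87), N1-C7 measures 2.53 Å (0.26). At 49% of that stretch the path is not yet at its end: the energy there lies 52.8 kcal/mol above the minimum at the product end of the path. The whole step carries a reaction energy of -53.3 kcal/mol in electronic energy between the minima at the two ends of the path at B3LYP-D3(BJ)/def2-SVP in the gas phase.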